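Whatever can be said about this step in advance has to come from the drawn structures; the forecaster saw those structures, the bonds that change, the level, the medium and what was asked, and it saw no number of the calculation. The reaction as drawn is `C[CH2:7][OH:8].C/[N:9]=[CH:1]/CC1OCCO1>>C[CH:7]=[O:8].C[NH:9][CH2:1]CC1OCCO1`. As drawn, from left to right, this step is an uncatalysed transfer of two hydrogens from an alcohol to an imine. Partner A is `C[CH2:7][OH:8]`, which bears H7, H8, C7 and O8, and partner B is `C/[N:9]=[CH:1]/CC1OCCO1`, which bears C1 and N9.

In partner A, C7 carries a methyl group, H7 and O8, and O8 carries H8. In partner B, C1 is double-bonded to N9, N9 carries a methyl group, and C1 carries a methylene group. That methylene group leads to a five-membered ring with two oxygen atoms. None of the bonds that change lies in that ring. H7 leaves C7 for C1, and H8 leaves O8 for N9. Two bonds form, H7-C1 and H8-N9, and two break, H7-C7 and O8-H8. C7-O8 rises to a double bond and C1-N9 drops to a single bond. The products are `CC=O` and `CNCCC1OCCO1`.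

The forecaster reasoned that H7 would travel as a hydride to C1 while H8 would travel as a proton to N9, all in one concerted event. The forecaster judged that no metal or acid assistance was present to ease this. The forecaster argued that a carbon-hydrogen bond would have to break within a cyclic array without any strong push. The forecaster concluded that the step would be slow. The forecaster assumed that the overall thermochemistry would be close to neutral, so the transition state should be central with both transfers partially advanced. The forecaster thought that the proton would move more easily than the hydride and would run slightly ahead of it. The O8-H8 bond should then be stretched only moderately, and the new H7-C1 bond should still be rather long.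

Now to the calculation. What follows is electronic energy at ωB97M-V/def2-TZVP on geometries from B3LYP-D3(BJ)/def2-SVP in the gas phase, with each barrier counted from the complex of the two partners, wherever nothing else is named. The overall step carries a 3.7 kcal/mol reaction energy at ωB97M-V/def2-TZVP//B3LYP-D3(BJ)/def2-SVP in the gas phase, in electronic energy, between the minima at the two ends of the path. The next question is how high the saddle point stands. Keeping the structures of the saddle point and of the minima on both sides as B3LYP-D3(BJ)/def2-SVP gave them, the barrier in electronic energy above the complex of the two partners in the gas phase is 35.5 kcal/mol at B3LYP-D3(BJ)/def2-SVP, 36.2 kcal/mol at B3LYP-D3(BJ)/def2-TZVP, 33.5 kcal/mol at PBE0-D3(BJ)/def2-SVP, 38.6 kcal/mol at ωB97X-D/def2-TZVP and 40.7 kcal/mol at ωB97M-V/def2-TZVP. The blind forecast of 39.0 kcal/mol for the barrier in electronic energy above the complex of the two partners at ωB97M-V/def2-TZVP//B3LYP-D3(BJ)/def2-SVP in the gas phase turned out 1.7 kcal/mol too low, which counts as a hit.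

Distortion of the two partners comes next. The electronic distortion energy of partner A at B3LYP-D3(BJ)/def2-SVP in the gas phase, 61.4 kcal/mol, is larger than that of partner B, 10.7 kcal/mol. The distorted partners then meet with an electronic interaction energy of -52.9 kcal/mol between the two distorted partners at the transition state at B3LYP-D3(BJ)/def2-SVP in the gas phase.

The geometry of the saddle point gives the lengths of the bonds in motion. For the new carbon-hydrogen bond, the product end of the path has an H7-C1 distance of 1.12 Å at the product end of the path, and the optimised saddle point has an H7-C1 distance of 1.52 Å at the transition state. The forecast of 1.40 Å for H7-C1 turned out 0.12 Å too short. On the oxygen side, partner A starts with an O8-H8 distance of 0.99 Å at the reactant end of the path, and the saddle point has an O8-H8 distance of 1.36 Å at the transition state. The forecast of 1.20 Å for O8-H8 turned out 0.16 Å too short. The remaining two bonds show an H7-C7 distance of 1.28 Å and an H8-N9 distance of 1.15 Å.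

Lengths are one measure, and electron distribution is another. The bond orders are of Wiberg's kind, in the IAO basis and the charges are IAO charges, at B3LYP-D3(BJ)/def2-SVP. The bond order of H8-N9 at the transition state, 0.60, is larger than that of H7-C1, 0.34, and the bond order of H7-C7 at the transition state, 0.58, is larger than that of O8-H8, 0.30. The two bonds between heavy atoms appear as C7-O8 with a bond order of 1.29 at the transition state and C1-N9 with a bond order of 1.40. Across the pair, partner B has given up 0.03 e of charge at the transition state, and partner A has taken up 0.03 e of charge at the transition state.

How far has each bond come on its way? H7-C1 has covered 36% of the way to its product bond order at the transition state, and H7-C7 has covered 38% of the way to its product bond order. H8-N9 has covered 62% of the way to its product bond order, and O8-H8 has covered 63% of the way to its product bond order. Along the path the bonds change in one stage. On average the four forming and breaking bonds stand at 50% of their change in bond order at the transition state. The blind forecast that the transition state would be central holds: this is a central transition state.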